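What happens to this methyl-substituted cyclobutane diol when its ring opens, and how high is the barrier of that step?

Take the step as drawn: `C[C@@H:1]1[C@H](O)C[C@@H:7]1[OH:6]>>C[CH2:1][C@H](O)C[CH:7]=[O:6]`. This step is classed by the bonds that change in it: a carbon-hydrogen bond forms, a carbon-carbon bond breaks, a hydrogen-oxygen bond breaks and a carbon-oxygen single bond becomes a double bond; the other members are steps that start from one molecule, taken from two public data sets and computed anew, that share this pattern. Of a structure only the changing bonds, and which of them have an atom in common, decide on membership; 10 non-hydrogen atoms is the largest member's size.

Start with the groups at the reacting atoms. The reactant is a four-membered carbon ring with two hydroxy groups on it. C7 carries one of them, through O6, and a hydrogen, and its ring neighbours are C1 and a methylene carbon. C1 is the ring carbon between the two hydroxy-bearing carbons: it carries a methyl group and a hydrogen, and its ring neighbours are C7 and the carbon with the second hydroxy group. H6 is the hydrogen of the hydroxy group on C7, bonded to O6.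

In the step, O6-H6 breaks and C1-H6 forms. C1-C7 breaks, which opens the ring, and C7-O6 rises to a double bond. At the saddle point the reacting atoms C1, H6, O6 and C7 form a ring of four atoms. The product is an open chain with an aldehyde at one end: C7 now bears the double-bonded O6 and one hydrogen, and C1 is a methylene carbon that holds the former H6.

B3LYP-D3(BJ)/def2-SVP, gas phase, for energies, geometries and harmonic frequencies alike; in this class one molecule passes through the saddle point, and both barriers count from the minimum at the reactant end of the path. Zero-point energy is what a molecule's vibrations keep at absolute zero; a barrier takes in its change from starting point to saddle point. -4.1 kcal/mol: that is the correction of this step, whose barrier is 75.9 kcal/mol in electronic energy and 71.8 kcal/mol with zero-point energy. The class is counted over 191 steps: their median correction is -4.9 kcal/mol, and four in five of them fall between -5.7 kcal/mol and -3.9 kcal/mol; the step told here lies inside that range. Taking 4.9 kcal/mol off the electronic barrier of each of these steps gave the one with zero-point energy to within 1.0 kcal/mol in at least four cases in five: the margin to keep. On this step the rule predicts 71.0 kcal/mol, the calculation finds 71.8 kcal/mol, 0.8 kcal/mol away, inside the margin.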